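Start with what is drawn. In `C[C@@H:8](CO)[C:5]#[N:2]` the carbon C8 is a secondary centre: it carries a methyl group, a hydroxymethyl group, one hydrogen and the cyano group, to which it is attached through C5. C5 is triply bonded to N2. In the product `C[C@@H:8](CO)[N+:2]#[C-:5]` the same C8, with the same methyl and hydroxymethyl groups, is attached to N2, which now bears a formal positive charge, while C5 sits at the end of the chain with a formal negative charge. The triple bond is drawn on both sides of the arrow. Two bonds change: C8-C5 breaks and C8-N2 forms. C8, C5 and N2 make up a ring of three atoms at the transition state.

What would one expect from these drawings alone? The forecaster pictured C8 sliding sideways over the triple bond through a triangular arrangement. It reasoned that the two-atom unit is a rigid rod to which the migrating carbon should stay partly bound throughout, so that neither bond change could run away from the other. From this the forecaster expected the two bonds to change together and the path to run in one stage with no intermediate. The forecaster thought that the hydroxyl group would lie too remote to help. It reasoned that the secondary centre should ease the migration slightly, and it expected the barrier to stay of the kind usual for this sort of thermal rearrangement. The forecaster reasoned that the product should be the less stable isomer, so that the transition state would be late.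

Now the path itself, from the reactant end onward. Two conventions are needed for it: the level is B3LYP-D3(BJ)/def2-SVP in the gas phase and the energies are given in electronic energy, unless something else is named; a barrier is counted from the minimum at the reactant end of the path. For the bonding, the bond orders are of Wiberg's kind, in the IAO basis and the charges are IAO charges.

The thing to watch on the way up is how C8 stands to each end of the two-atom unit, and the calculation gives a point on the climb for that: at 25% of the stretch of the path in which the bonds change the electronic energy at B3LYP-D3(BJ)/def2-SVP in the gas phase is 60.0 kcal/mol above the minimum at the reactant end of the path, with C8-N2 at 2.06 Å (bond order 0.24), C8-C5 at 1.74 Å (0.71).

Where does the top lie? According to the calculation, the transition state lies at 37% of the stretch of the path in which the bonds change. On this question, the blind forecast that the transition state would be late does not hold: judged by how far the bond changes have come, the transition state is central.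

How high is that top? The calculation gives a barrier of 63.1 kcal/mol in electronic energy above the minimum at the reactant end of the path at B3LYP-D3(BJ)/def2-SVP in the gas phase. Single-point energies on the same geometries give a barrier of 58.3 kcal/mol in electronic energy above the minimum at the reactant end of the path at ωB97M-V/def2-TZVP//B3LYP-D3(BJ)/def2-SVP in the gas phase. As for the height, the blind forecast of 58.0 kcal/mol for the barrier in electronic energy above the minimum at the reactant end of the path at B3LYP-D3(BJ)/def2-SVP in the gas phase came out 5.1 kcal/mol too low.

Beyond the top, look again at the same two distances, now on the product side, where the calculation gives this point: at 76% of the stretch of the path in which the bonds change the electronic energy at B3LYP-D3(BJ)/def2-SVP in the gas phase is 46.6 kcal/mol above the minimum at the reactant end of the path, with C8-N2 at 1.56 Å (bond order 0.80), C8-C5 at 2.12 Å (0.15).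

Does anything interrupt the passage between the two ends? On the shape of the path, the blind forecast that the path would run in one stage holds: along the path the bonds change in one stage.

That leaves the sequence of the two bond changes. The calculation locates a midpoint for each bond: C8-C5 is half changed at 37% of the stretch of the path in which the bonds change, and C8-N2 is half changed at 46% of that stretch. On the sequence, the blind forecast that the two bonds would change together along the path is one that the numbers lean against: they put the breaking of C8-C5 ahead, though not by enough on every measure for a firm call.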